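The reaction as drawn, `O[CH3:3].N[NH:8][CH:4]=O>>O=[CH:4][CH2:3]O.N[NH2:8]`, places a hydroxyl group on C3 and, next to that hydroxyl, the hydrogen H3 that is to move. In the second partner, N8 carries a terminal amino group, one further hydrogen and the formyl carbon C4, and C4 carries a doubly bonded oxygen and its own hydrogen. The drawn products keep these groups. C3 still bears its hydroxyl in `O=[CH:4][CH2:3]O`, now joined to the formyl carbon, and N8 still bears the amino group in `N[NH2:8]`, now with H3 attached. Two bonds form, C3-C4 and H3-N8, and two break, C3-H3 and N8-C4. With these four bonds in play, the atoms C3, H3, N8 and C4 make up a ring of four atoms at the transition state.

From the structures alone one would expect no group here to make the step easy. The forecaster reasoned that the hydroxyl next to H3 would loosen C3-H3 only mildly. It reasoned that delocalisation of the nitrogen lone pair into the carbonyl would strengthen N8-C4, and that breaking that bond would cost a great deal. The forecaster expected the passage of a hydrogen from carbon to nitrogen across four atoms to be awkward and costly. The forecaster judged that these penalties should set the height of the barrier, and that the amino group on N8 could help only slightly.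

The sequence and the shape of the path were argued from the same drawings. The forecaster reasoned that the light hydrogen would make C3-H3 the most readily distorted coordinate. It expected C3-H3 to stretch before the heavy-atom bond C3-C4 had shortened much. The forecaster thought the overall exchange would be uphill because a strong amide bond would give way to a weaker carbon-carbon bond. It concluded that the transition state should be late and should look like the products. The forecaster expected one concerted stage through a single saddle point.

The path can now be followed from the reactant end. Throughout, barriers are counted from the complex of the two partners; unless something else is named they are given in electronic energy, in the gas phase, at B3LYP-D3(BJ)/def2-SVP. In what follows, by bond order is meant the Wiberg bond order in the IAO basis.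

What do the four changing bonds look like on the way to the saddle point? At 24% of the stretch of the path in which the bonds change the electronic energy at B3LYP-D3(BJ)/def2-SVP in the gas phase is 60.4 kcal/mol above the complex of the two partners, with C3-C4 at 2.17 Å (bond order 0.12), H3-N8 at 1.62 Å (0.07), C3-H3 at 1.09 Å (0.74), N8-C4 at 1.53 Å (0.91).

How high is the saddle point itself? The calculation gives a barrier of 83.2 kcal/mol in electronic energy above the complex of the two partners at B3LYP-D3(BJ)/def2-SVP in the gas phase. Beside it stands a barrier of 82.9 kcal/mol in electronic energy above the complex of the two partners at ωB97M-V/def2-TZVP//B3LYP-D3(BJ)/def2-SVP in the gas phase. As to the height, the blind forecast of 68.0 kcal/mol for the barrier in electronic energy above the complex of the two partners at B3LYP-D3(BJ)/def2-SVP in the gas phase came out 15.2 kcal/mol too low.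

Where on the path does this saddle point stand? The transition state lies at 36% of the stretch of the path in which the bonds change. What, then, is the state of the ring of reacting atoms there? At 36% of the stretch of the path in which the bonds change the electronic energy at B3LYP-D3(BJ)/def2-SVP in the gas phase is 83.2 kcal/mol above the complex of the two partners, with C3-C4 at 2.09 Å (bond order 0.41), H3-N8 at 1.24 Å (0.47), C3-H3 at 1.50 Å (0.28), N8-C4 at 1.57 Å (0.79). Which bonds have moved further at this geometry? At the transition state, C3-C4 is less advanced than C3-H3, and N8-C4 and C3-C4 are about equally far along at the transition state. The blind forecast that the transition state would be late does not hold: judged by how far the bond changes have come, the transition state is central.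

Do the bonds change together or one after the other? For the two bonds to hydrogen, C3-H3 reaches half of its change at 32% of the stretch of the path in which the bonds change, and H3-N8 reaches half of its change at 36% of that stretch. For the two bonds between heavy atoms, C3-C4 reaches half of its change at 38% of that stretch, and N8-C4 reaches half of its change at 48% of that stretch. On the sequence of C3-H3 and C3-C4, the blind forecast that C3-H3 would change before C3-C4 along the path has the numbers leaning in its favour: they put C3-H3 ahead, though not by enough on every measure for a firm call. The forecast that the path would run in one stage holds: along the path the bonds change in one stage.

Beyond the saddle point, what remains of the two bonds that break? At 51% of the stretch of the path in which the bonds change the electronic energy at B3LYP-D3(BJ)/def2-SVP in the gas phase is 60.7 kcal/mol above the complex of the two partners, with C3-C4 at 1.97 Å (bond order 0.72), H3-N8 at 1.02 Å (0.85), C3-H3 at 2.07 Å (0.02), N8-C4 at 1.62 Å (0.68). The point at 51% of that stretch is not the path's end: its energy stands 36.4 kcal/mol above the minimum at the product end of the path. The step comes with a reaction energy of 24.3 kcal/mol in electronic energy between the minima at the two ends of the path at B3LYP-D3(BJ)/def2-SVP in the gas phase.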